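Which bonds have to be made and broken in `COC(=O)[c:8]1c(=O)o[cH:6][cH:1][cH:5]1.c1cc([CH:9]=[CH2:3])cs1>>COC(=O)[C@@:8]12C(=O)O[C@@H:6]([CH:1]=[CH:5]1)[CH2:3][C@H:9]2c1ccsc1`?

As drawn, from left to right, this step is a Diels-Alder reaction of a 2-pyrone with an alkene.

Two bonds have to be made, C8-C9 and C6-C3, and the drawing breaks none. The other changes are changes of order. In the pyrone, C8-C5 and C1-C6 count as the two carbon-carbon double bonds of the ring, with C5-C1 as the single bond between them. C8-C5 drops to a single bond, C1-C6 drops to a single bond, and C5-C1 rises to a double bond. In the alkene, C9-C3 drops to a single bond.

Now the atoms themselves. The pyrone is a six-membered ring of five carbons and one oxygen. C8 carries the methyl ester group and is bonded to the ring carbonyl carbon. C6 carries one hydrogen and is bonded to the ring oxygen. The partner is a thiophene with a vinyl side chain, attached through C9 to a ring carbon one atom removed from sulfur. C9 carries that thiophene ring and one hydrogen, and C3 is a methylene end.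

New in the product is a six-membered ring of C8, C9, C3, C6, C1 and C5, bridged across C8 and C6 by the lactone unit of the former pyrone. C8 now bears four carbons, and C3 is a methylene group linking C9 to C6.

In this class two molecules meet at the saddle point; level, geometries and harmonic frequencies: B3LYP-D3(BJ)/def2-SVP, gas phase; both barriers count from the separated molecules.

To the electronic barrier is added the change in zero-point energy, the energy that a molecule's vibrations keep even at absolute zero.

This step's barrier goes from 8.6 kcal/mol in electronic energy to 10.0 kcal/mol with zero-point energy: by +1.4 kcal/mol.

In the 180 steps counted for this class the median correction is +1.5 kcal/mol, four in five from +1.3 kcal/mol to +1.7 kcal/mol; this step's correction lies inside that range.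

For a further step of the class: its electronic barrier plus 1.5 kcal/mol, margin 0.2 kcal/mol: enough in at least four of five counted steps.

Tried on this step: 8.6 kcal/mol and 1.5 kcal/mol add up to 10.1 kcal/mol; the calculation gives 10.0 kcal/mol: 0.1 kcal/mol off, inside the margin.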